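`[Cl:8][C:2][Cl:9].COC(=O)OC(C)(C)[C:5]#[CH:3]>>COC(=O)OC(C)(C)[C:5]1=[CH:3][C:2]1([Cl:8])[Cl:9]`

`[Cl:8][C:2][Cl:9].CC(C)(c1cccc(Cl)c1)[C:5]#[CH:3]>>CC(C)(c1cccc(Cl)c1)[C:5]1=[CH:3][C:2]1([Cl:8])[Cl:9]`

The pair shown is made of two reactions of a single class: each time, from left to right as drawn, an addition of a singlet carbene to an alkyne (a cyclopropene forms).

The single change between the two structures is one group: the methoxycarbonyloxy member has a methoxycarbonyloxy group where the 3-chlorophenyl member has a 3-chlorophenyl group. On the left-hand side of each reaction stand two separate molecules. One is dichlorocarbene, whose carbon C2 holds Cl8 and Cl9. The other is a terminal alkyne, with C3 as the end carbon carrying its hydrogen and C5 as the inner carbon. On the right-hand side stands one molecule, a cyclopropene. Its ring has three atoms. C2, C3 and C5 make up that ring. The right-hand side has two bonds that the left-hand side has not: C2-C3 and C2-C5. No drawn bond is gone; C3-C5, triple on the left-hand side, is drawn double on the right-hand side. The changed group hangs on a carbon that also bears two methyl groups, and that carbon is bonded to C5. In the methoxycarbonyloxy member an oxygen of the group makes that link; in the 3-chlorophenyl member a ring carbon does. On both sides the changed group sits further off: it is on no atom whose bonds change and next to none, with the dimethyl carbon between it and C5.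

Structures are not part of the comparison: reactants and products are those of B3LYP-D3(BJ)/def2-SVP, and so are the harmonic frequencies; reaction energies are ranked with their signs, the more negative being the lower, and not ranked at 1.0 kcal/mol or less apart; both reaction energies are defined alike: the difference between the separate, relaxed molecules of the two sides, with the left-hand side subtracted; the level B3LYP-D3(BJ)/def2-SVP and the gas phase are common to the four reaction energies; zero-point correction means adding, for each molecule, the energy that its harmonic vibrations keep at absolute zero. For the reaction energy in electronic energy the calculation returns -75.6 kcal/mol for the methoxycarbonyloxy member and -74.4 kcal/mol for the 3-chlorophenyl member; the methoxycarbonyloxy member's reaction energy is the lower of the two, by 1.2 kcal/mol. In the zero-point-corrected energy the reaction energy of the methoxycarbonyloxy member is -71.9 kcal/mol and that of the 3-chlorophenyl member -70.8 kcal/mol: the methoxycarbonyloxy member is lower in reaction energy by 1.1 kcal/mol. The difference, the 3-chlorophenyl member's reaction energy less the methoxycarbonyloxy member's, is itself a reaction energy: that of a formal exchange, the 3-chlorophenyl member's reaction run forwards and the methoxycarbonyloxy member's run backwards. The methoxycarbonyloxy member's reaction energy shifts by +3.7 kcal/mol between electronic energy and the zero-point-corrected energy; the 3-chlorophenyl member's shifts by +3.6 kcal/mol; that takes the difference from +1.2 kcal/mol to +1.1 kcal/mol: a change of 0.1 kcal/mol. Within the class (249 counted pairs from 147 reactions), a reaction energy shifts by 3.7 kcal/mol in the median, a difference by 0.1 kcal/mol (sizes only); eight in ten differences change by 0.2 kcal/mol at most; ranking is possible in electronic energy for 101 pairs: in the zero-point-corrected energy the ranking comes out the same in 96, opposite in none, too close to call in 5; this pair was itself counted for the class. Given a further pair from this class, the difference in the zero-point-corrected energy can be put equal to the one in electronic energy, a rule that is off by 0.2 kcal/mol or less eight times out of ten; the lower member stays the lower in 96 of 101 pairs that can be ranked; one reaction energy alone shifts by 3.7 kcal/mol in the median, at least double the 0.1 kcal/mol of a difference; agreement between the two settings is counted; the accuracy of the harmonic treatment is a separate matter. This pair's own difference changes by 0.1 kcal/mol between the two settings, within the rule's 0.2 kcal/mol; and the methoxycarbonyloxy member keeps the lower reaction energy from electronic energy to the zero-point-corrected energy.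

How often such an estimate holds was counted on some computed cases of the class; for further cases it may hold less often.

On the same geometries the more reliable ωB97M-V/def2-TZVP gives electronic reaction energies of -69.2 kcal/mol for the methoxycarbonyloxy member and -68.4 kcal/mol for the 3-chlorophenyl member.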